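`CO/[CH:1]=[CH:2]\[CH:6]=[CH2:7].N#C/[CH:3]=[CH:9]/Cl`

Let us start with the bonds. C7-C3 forms and C1-C9 forms, and these two new bonds join the diene `[CH2:7]=[CH:6]/[CH:2]=[CH:1]\OC` to the alkene `N#C/[CH:3]=[CH:9]/Cl`. Inside the diene, C7-C6 drops to a single bond and C2-C1 drops to a single bond, while C6-C2 rises to a double bond. In the alkene, C3-C9 drops to a single bond. The product `CO[C@H:1]1[CH:2]=[CH:6][CH2:7][C@@H:3](C#N)[C@@H:9]1Cl` is a cyclohexene: the methoxy group stands on C1, the chlorine on C9 next to it, the cyano group on C3. At the transition state the reacting atoms form a ring of six, and the approach we have here is the exo one.

Now we ask what we mean when we say "the barrier" of this saddle point. How high is it, and how does the number move as we change the kind of energy we quote?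

We need a convention before anything else: barriers are counted from the separated molecules; unless something else is named they are given in electronic energy, in the gas phase, at ωB97M-V/def2-TZVP//B3LYP-D3(BJ)/def2-SVP. On that footing the calculation finds a barrier of 21.1 kcal/mol in electronic energy above the separated molecules at ωB97M-V/def2-TZVP//B3LYP-D3(BJ)/def2-SVP in the gas phase.

We now walk along the ladder. With the vibrational ground state included, going from electronic energy to electronic energy with zero-point energy at B3LYP-D3(BJ)/def2-SVP in the gas phase raises the barrier, counted from the separated molecules, by 1.9 kcal/mol. The thermal step comes next, and there going from electronic energy to enthalpy at B3LYP-D3(BJ)/def2-SVP in the gas phase moves the barrier, counted from the separated molecules, by 0.8 kcal/mol, which counts as about the same. In that kind of energy we write on the board a barrier of 22.0 kcal/mol in enthalpy above the separated molecules at ωB97M-V/def2-TZVP//B3LYP-D3(BJ)/def2-SVP in the gas phase.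

What happens at the next rung? Here going from electronic energy to free energy (harmonic, 1 atm) at B3LYP-D3(BJ)/def2-SVP in the gas phase raises the barrier, counted from the separated molecules, by 16.2 kcal/mol. The computed value is then a barrier of 37.3 kcal/mol in free energy (harmonic, 1 atm) above the separated molecules at ωB97M-V/def2-TZVP//B3LYP-D3(BJ)/def2-SVP in the gas phase.

How are the soft vibrations handled? In the treatment after Grimme, the entropy of each vibration is placed between that of a harmonic oscillator and that of a free rotor, closer to the rotor the softer the vibration is, while zero-point energy and enthalpy stay harmonic. With this treatment we get a barrier of 37.2 kcal/mol in free energy (low modes after Grimme, 1 atm) above the separated molecules at ωB97M-V/def2-TZVP//B3LYP-D3(BJ)/def2-SVP in the gas phase.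

What is left is the standard state. Keeping the harmonic entropy and changing only that, we arrive at a barrier of 35.4 kcal/mol in free energy (harmonic, 1 M) above the separated molecules at ωB97M-V/def2-TZVP//B3LYP-D3(BJ)/def2-SVP in the gas phase. With both changes made, the last line on our board is a barrier of 35.3 kcal/mol in free energy (low modes after Grimme, 1 M) above the separated molecules at ωB97M-V/def2-TZVP//B3LYP-D3(BJ)/def2-SVP in the gas phase.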